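The alkyne `[CH:1]#[C:3]C(C)(C)C(=O)C(F)(F)F` is terminal: C1 carries a hydrogen, and C3 is bonded to a quaternary carbon bearing two methyl groups and a trifluoroacetyl group. In the sulfenic acid `C[S:7][OH:6]`, S7 carries a methyl group and O6, and O6 carries H6. The step as drawn is `CC(C)(C(=O)C(F)(F)F)[C:3]#[CH:1].C[S:7][OH:6]>>CC(C)(C(=O)C(F)(F)F)/[CH:3]=[CH:1]/[S@@:7](C)=[O:6]`. The step drawn here, read from left to right, is a syn addition of a sulfenic acid to an alkyne over five centres, giving the vinyl sulfoxide. The O6-H6 bond breaks, and H6 passes from oxygen to carbon, where the C3-H6 bond forms. At the terminal alkyne carbon, the C1-S7 bond forms. C3-C1 is drawn as a triple bond in the alkyne and as a double bond in the product `C[S@@:7](=[O:6])/[CH:1]=[CH:3]/C(C)(C)C(=O)C(F)(F)F`. In that product, C1 bears S7 and a hydrogen, while C3 bears the former H6 and the quaternary carbon, with sulfur and the quaternary carbon drawn trans across the double bond. S7 now bears the methyl group, C1 and a doubly bonded oxygen, O6, and is drawn as a stereocentre. Electronic energies in the gas phase, barriers from the separated molecules; both levels on geometries from B3LYP-D3(BJ)/def2-SVP. This step's barrier is 13.2 kcal/mol at M06-2X/def2-TZVP and 12.6 kcal/mol at ωB97M-V/def2-TZVP: it moves by -0.6 kcal/mol. Computed alike, 338 steps of its class show a median move of -0.6 kcal/mol; between -1.1 kcal/mol and -0.3 kcal/mol fall eight of ten moves: this step lies inside that span. What carries over to a next step computed alike is the barrier at M06-2X/def2-TZVP plus the class's median, with an allowance of 0.5 kcal/mol, as an estimate of the barrier at ωB97M-V/def2-TZVP: in eight of ten cases or more a counted step stayed within the allowance. With no median added, this step's two barriers, 13.2 kcal/mol and 12.6 kcal/mol, are 0.6 kcal/mol apart; once the median is added the distance is 0.0 kcal/mol (the sum: 12.6 kcal/mol): within the allowance. This step is itself among the 338 steps counted.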